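`C[C:6]1=[C:5](C2CCCC2)[CH2:7]O[CH2:4]1>>C[c:6]1[c:5](C2CCCC2)[cH:7]o[cH:4]1.[H][H]`

`C[C:6]1=[C:5](Oc2ccccc2)[CH2:7]O[CH2:4]1>>C[c:6]1[c:5](Oc2ccccc2)[cH:7]o[cH:4]1.[H][H]`

The pair shown is made of two reactions of a single class: each time, from left to right as drawn, a loss of dihydrogen from a five-membered ring (a 1,4-elimination across the ring).

The single change between the two structures is the group on C5: a cyclopentyl ring bonded through one of its carbon atoms in the cyclopentyl member, a phenoxy group bonded through its oxygen atom in the phenoxy member. On the left-hand side of each reaction stands one molecule, a five-membered ring of C4, C6, C5, C7 and one oxygen atom, with a double bond between C5 and C6 and two hydrogens on each of C4 and C7. On the right-hand side stand two molecules: the ring, with one hydrogen on each of C4 and C7, and dihydrogen. The same bonds change in both members. H7-H4 forms, a bond that the left-hand side lacks. H7-C7 breaks, and C4-H4 breaks. C7-C5 rises to a double bond, C6-C4 rises to a double bond, and C5-C6 drops to a single bond. The varied group stands on C5 on both sides. C5 is an end of C7-C5 and of C5-C6, and it is the direct neighbour of C7, the carbon of H7-C7. C4, the carbon of C4-H4, lies two bonds from C5, with C6 between them.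

For both members the reaction energy is taken between the separate, relaxed molecules of the two sides, right-hand side less left-hand side; two reaction energies within 1.0 kcal/mol of each other are too close to call; otherwise the more negative one is named as the lower; the same structures, optimised at B3LYP-D3(BJ)/def2-SVP, are used for both kinds of energy, and the harmonic frequencies come from that level; what is compared throughout is the reaction energy at B3LYP-D3(BJ)/def2-SVP in the gas phase; free energy is meant at 298.15 K, with each molecule as an ideal gas at 1 atm; two product molecules have more free motion than the one reactant had, and only the free energy counts that gain of entropy. In electronic energy, 14.1 kcal/mol is computed as the reaction energy of the cyclopentyl member, 15.5 kcal/mol as that of the phenoxy member: a difference of 1.4 kcal/mol, and the cyclopentyl member lies lower. The reaction energies in free energy are 0.0 kcal/mol (the cyclopentyl member) and 1.5 kcal/mol (the phenoxy member); the difference comes to 1.5 kcal/mol, and the lower value belongs to the cyclopentyl member. The phenoxy member's reaction energy less the cyclopentyl member's equals the energy of an exchange on paper, in which the phenoxy member's reaction runs forwards and the cyclopentyl member's backwards. On going from electronic energy to free energy the reaction energy of the cyclopentyl member shifts by -14.1 kcal/mol, the one of the phenoxy member by -14.0 kcal/mol; the difference between the two changes by 0.1 kcal/mol, from +1.4 kcal/mol to +1.5 kcal/mol. In this class, where 247 pairs of 215 reactions are counted, signs aside, the median is 14.7 kcal/mol for a reaction energy's shift and 0.2 kcal/mol for a difference's change, and 0.4 kcal/mol bounds the change in eight pairs out of ten; a lower member is named in electronic energy in 97 pairs; in free energy that member stays lower in 79, gives way in none, and the call is too close in 18; the pairs counted for the class include this pair. Looking ahead to the next pair of this class, the difference in electronic energy serves as the estimate in free energy, to within 0.4 kcal/mol eight times out of ten; of the 97 ranked pairs the ranking survives in 79; one reaction energy alone shifts by 14.7 kcal/mol in the median, at least double the 0.2 kcal/mol of a difference; what is measured is the change of the kind of energy, not the error of the harmonic treatment. This pair: a change of 0.1 kcal/mol in the difference, within the 0.4 kcal/mol that covers eight pairs in ten; the cyclopentyl member stays the lower member, in electronic energy and in free energy.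

How often such an estimate holds was counted on some computed cases of the class; for further cases it may hold less often.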